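`[OH+]=C([C:9](Cl)=[CH2:7])/[CH:1]=[CH:6]/F`

One new bond has to be made, C7-C6, in `[OH+]=C([C:9](Cl)=[CH2:7])/[CH:1]=[CH:6]/F>>OC1=[CH:1][C@H:6](F)[CH2:7][C+:9]1Cl`. C7-C9 drops to a single bond, and C1-C6 drops to a single bond.

As drawn, from left to right, this step is a Nazarov cyclisation.

On the left stands a cation. Its central carbon bears the protonated oxygen, which carries the formal positive charge, and that carbon is bonded to C9 and to C1. C9 bears the chlorine and is double-bonded to the methylene end C7. C1 carries one hydrogen and is double-bonded to C6, and C6 carries one hydrogen and the fluorine. C7 and C6 are the two ends of this chain of five carbons.

On the right those two ends are bonded to each other. The product holds a five-membered ring. The oxygen is a neutral hydroxyl group, the central carbon is double-bonded to C1, and the formal positive charge stands on C9, which keeps its chlorine. C7 keeps both of its hydrogens, and C6 is drawn as a stereocentre.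

From these two drawings the path can be followed one question at a time. Two conventions come in here. Energies are given in electronic energy at B3LYP-D3(BJ)/def2-SVP in the gas phase, unless something else is named, and a barrier is counted from the minimum at the reactant end of the path. Bond orders are Wiberg bond orders in the IAO basis and charges are IAO charges.

How far apart do C7 and C6 stand on the way up? At 50% of the stretch of the path in which the bonds change the electronic energy at B3LYP-D3(BJ)/def2-SVP in the gas phase is 13.6 kcal/mol above the minimum at the reactant end of the path, with C7-C6 at 2.18 Å (bond order 0.35).

Where does the transition state lie? The transition state lies at 53% of the stretch of the path in which the bonds change.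

How high is the climb to it? The calculation gives a 13.7 kcal/mol barrier in electronic energy above the minimum at the reactant end of the path at B3LYP-D3(BJ)/def2-SVP in the gas phase. Beside that stands a 13.7 kcal/mol barrier in electronic energy above the minimum at the reactant end of the path at ωB97M-V/def2-TZVP//B3LYP-D3(BJ)/def2-SVP in the gas phase.

How far has the bond change come at that saddle point? Judged by how far the bond change has come at the transition state, 38% (under 40% early, over 60% late), the transition state is early; the per cent of the stretch says where it lies on the way, which is another measure. Along the path the bonds change in one stage.

Where along the stretch does the new bond between C7 and C6 reach the midpoint of its change? C7-C6 is half changed at 60% of the stretch of the path in which the bonds change.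

What do C7 and C6 look like on the far side of the saddle point? At 75% of the stretch of the path in which the bonds change the electronic energy at B3LYP-D3(BJ)/def2-SVP in the gas phase is 7.7 kcal/mol above the minimum at the reactant end of the path, with C7-C6 at 1.82 Å (bond order 0.72). The point at 75% of that stretch is not the path's end: its energy stands 12.7 kcal/mol above the minimum at the product end of the path. The computed balance between the two drawings is a -5.0 kcal/mol reaction energy in electronic energy between the minima at the two ends of the path at B3LYP-D3(BJ)/def2-SVP in the gas phase.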